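`CC(=O)N(C)c1cc[c:6](-[c:9]2[n:3][o:7][c:5](=O)[o:1]2)cc1>>CC(=O)N(C)c1cc[c:6]([N:3]=[C:9]=[O:1])cc1.O=[C:5]=[O:7]`

`O=[N+]([O-])c1ccc(-c2cc[c:6](-[c:9]3[n:3][o:7][c:5](=O)[o:1]3)cc2)cc1>>O=[C:5]=[O:7].O=[N+]([O-])c1ccc(-c2cc[c:6]([N:3]=[C:9]=[O:1])cc2)cc1`

As drawn, from left to right, either reaction is a loss of carbon dioxide from a dioxazolone to an isocyanate (the Lossen type).

Both reactions start from the same five-membered dioxazolone ring, attached to a benzene ring. Going round the dioxazolone, C9 is bonded to N3, N3 to O7, O7 to C5, C5 to O1, and O1 back to C9; C5 also carries a carbonyl oxygen outside the ring. C6 is the benzene carbon attached to C9. The bond changes are the same in the acetyl(methyl)amino member and the 4-nitrophenyl member. C6-N3 forms, C6-C9 breaks, N3-O7 breaks and C5-O1 breaks, so the benzene ring ends up on nitrogen and the dioxazolone ring comes apart. C9-O1 rises to a double bond, and O7-C5 rises to a double bond.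

The one change between the members sits on the benzene carbon opposite C6. That carbon is further off from the reacting atoms, with two ring carbons between it and C6 on either side. In the acetyl(methyl)amino member it bears a nitrogen carrying an acetyl group and a methyl group. In the 4-nitrophenyl member it bears a second benzene ring, with a nitro group opposite the link. Each reaction gives two products: the isocyanate, with the chain N3, C9, O1 on C6 and the changed group still in its place, and carbon dioxide, made up of C5, O7 and the carbonyl oxygen.

Electronic energy and the level B3LYP-D3(BJ)/def2-SVP hold for every barrier here; the energies in both media rest on the geometries optimised in the gas phase; for either member a barrier is the height above the reactant at its lowest located minimum; at 1.0 kcal/mol or less a gap counts as too close to call.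

The barriers in the gas phase are 42.6 kcal/mol for the acetyl(methyl)amino member and 42.3 kcal/mol for the 4-nitrophenyl member: 0.3 kcal/mol apart, and so too close to call.

In a conductor-like polarizable continuum model of acetonitrile the barrier is 40.4 kcal/mol for the acetyl(methyl)amino member and 41.7 kcal/mol for the 4-nitrophenyl member: the two lie 1.3 kcal/mol apart, and the acetyl(methyl)amino member has the lower barrier.

Going from the gas phase to the conductor-like model of acetonitrile, the barrier of the acetyl(methyl)amino member moves by -2.2 kcal/mol, that of the 4-nitrophenyl member by -0.6 kcal/mol; with its sign, as the 4-nitrophenyl member's barrier less the acetyl(methyl)amino member's, the gap reads -0.3 kcal/mol and then +1.3 kcal/mol: a move of 1.6 kcal/mol.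

With 269 pairs of 190 reactions of this class counted, barriers move by 0.7 kcal/mol in the median, gaps by 0.4 kcal/mol, each taken without its sign; in eight of ten pairs the gap moves by 0.9 kcal/mol at most; the order that is called in the gas phase, in 63 pairs, stands in the conductor-like model of acetonitrile in 51, is turned round in none and is too close to call in 12; this pair is one of those counted.

Turning to a further pair of the class, the gap in the gas phase stands for the gap in the conductor-like model of acetonitrile, give or take 0.9 kcal/mol in eight cases of ten; the barriers themselves move somewhat further: 0.7 kcal/mol in the median against 0.4 kcal/mol, less than twice as far; none of these numbers says how accurate the continuum model is.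

Here the gap moves by 1.6 kcal/mol and so lies beyond the 0.9 kcal/mol that eight of ten keep; too close to call in the gas phase, the pair's order is called in the conductor-like model of acetonitrile: the acetyl(methyl)amino member has the lower barrier.

How often such an estimate holds was counted on some computed cases of the class; for further cases it may hold less often.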